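How do I read the step `COC[C@@]1(C)C[C@@H:6]2[CH:5]=[N:9][C@@:1]1(C)[N:2]=[N:8]2>>COC[C@@]1(C)C[CH:6]=[CH:5][N:9]=[C:1]1C.[N:8]#[N:2]`, and what barrier belongs to it?

Two bonds have to break, C1-N2 and N8-C6, and both tie the two-nitrogen bridge to the rest of the reactant. As drawn, from left to right, this step is a retro-Diels-Alder loss of dinitrogen from the bicyclic adduct of an azine and an alkene. The reactant is a bicycle with C1 and C6 as its bridgeheads. Three bridges of two atoms each join them: N2 and N8, drawn with a double bond between them; N9 and C5, also drawn with a double bond; and a quaternary carbon, bonded to C1, with a methylene carbon, bonded to C6. The quaternary carbon bears a methyl group and a methoxymethyl group, C1 bears a methyl group, and C6 and C5 bear one hydrogen each. With its two bonds to carbon gone, the nitrogen pair leaves as dinitrogen, and N2-N8 becomes a triple bond. Left behind is a six-membered ring with new double bonds: C1-N9 rises to a double bond, C6-C5 rises to a double bond, and C5-N9 drops to a single bond.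

On geometries from B3LYP-D3(BJ)/def2-SVP throughout: electronic energies in the gas phase, with barriers from the reactant at its lowest located minimum. At B3LYP-D3(BJ)/def2-SVP this step's barrier is 7.1 kcal/mol, at ωB97M-V/def2-TZVP 10.4 kcal/mol: a move by +3.3 kcal/mol. Its class, 376 steps computed alike, has a median of +3.3 kcal/mol for that change, with eight of ten from +2.8 kcal/mol to +3.8 kcal/mol: this step lies inside that span. A next step of this class computed alike: its barrier at B3LYP-D3(BJ)/def2-SVP plus the class's median, give or take 0.5 kcal/mol, is what to expect at ωB97M-V/def2-TZVP: it held in eight of ten or more of these steps. This step itself: 7.1 kcal/mol at B3LYP-D3(BJ)/def2-SVP against 10.4 kcal/mol at ωB97M-V/def2-TZVP, 3.3 kcal/mol apart; with the median added 10.4 kcal/mol, 0.0 kcal/mol apart: within the allowance. The 376 steps counted include this step.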